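`O=[c:4]1[nH][cH:6][c:2](O)[nH:3]1`

Look with me at four atoms: C4, N3, C2 and C6. At the saddle point these reacting atoms form a ring of four, and every bond that changes in this step runs between two of them. Here is the starting compound, `O=[c:4]1[nH][cH:6][c:2](O)[nH:3]1`, a ring of five atoms. C4 carries the carbonyl oxygen and is bonded to two ring nitrogens, one of them N3. C2 carries the hydroxyl group and sits between N3 and C6.

What has to happen? Read the product, `[H]/[N:3]=[C:2](\O)[C@@H:6]1N[C:4]1=O`. N3-C4 breaks. C4-C6 forms. C6 and C4 both remain bonded to the unlabelled nitrogen, so a ring of three atoms closes. What becomes of N3? It keeps its hydrogen and stays attached to C2 alone, outside the ring. In full the step is `O=[c:4]1[nH][cH:6][c:2](O)[nH:3]1>>[H]/[N:3]=[C:2](\O)[C@@H:6]1N[C:4]1=O`.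

Now you can put the questions. How high is the barrier for a step of this kind? And how does that number move when the level of theory changes while the geometries stay as they are? One convention comes ahead of any energy: what follows is electronic energy at B3LYP-D3(BJ)/def2-SVP in the gas phase wherever nothing else is named, with each barrier counted from the minimum at the reactant end of the path. The saddle point and the two minima beside it were optimised there, and every other level is a single point on those structures.

Start with the geometry's own level, where the calculation gives a barrier in electronic energy above the minimum at the reactant end of the path at B3LYP-D3(BJ)/def2-SVP in the gas phase that comes to 72.1 kcal/mol. Where does the path end? For that the calculation gives a reaction energy in electronic energy between the minima at the two ends of the path at B3LYP-D3(BJ)/def2-SVP in the gas phase that comes to 42.1 kcal/mol.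

Now comes the second level on your list. The calculation then gives a barrier in electronic energy above the minimum at the reactant end of the path at B3LYP/def2-SVP//B3LYP-D3(BJ)/def2-SVP in the gas phase that comes to 72.3 kcal/mol. What separates these two barriers? The comparison says that at B3LYP-D3(BJ)/def2-SVP, in electronic energy, the D3(BJ) dispersion term moves the barrier, counted from the minimum at the reactant end of the path, by 0.2 kcal/mol, which counts as about the same.

Now turn to the third level. For the climb the calculation gives a barrier in electronic energy above the minimum at the reactant end of the path at ωB97M-V/def2-TZVP//B3LYP-D3(BJ)/def2-SVP in the gas phase that comes to 70.7 kcal/mol. Between the two ends of the path it gives a reaction energy in electronic energy between the minima at the two ends of the path at ωB97M-V/def2-TZVP//B3LYP-D3(BJ)/def2-SVP in the gas phase that comes to 39.3 kcal/mol. And the shift against the geometry's own level? The calculation finds that in electronic energy in the gas phase, the change from B3LYP-D3(BJ)/def2-SVP to ωB97M-V/def2-TZVP//B3LYP-D3(BJ)/def2-SVP lowers the barrier, counted from the minimum at the reactant end of the path, by 1.4 kcal/mol.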